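Start with what you can read off the drawing: `CS[c:6]1o[cH:2][cH:9][cH:3]1.C1COC([CH:7]=[O:8])O1>>CS[C@:6]12O[C@H:2]([CH:9]=[CH:3]1)[C@@H:7](C1OCCO1)[O:8]2`. Which groups sit at the reacting atoms? On the furan `CS[c:6]1[cH:3][cH:9][cH:2]o1`, C6 carries the methylthio group and C2 carries a hydrogen. On the aldehyde, C7 carries the 1,3-dioxolan-2-yl group. The other member is made with `[O:8]=[CH:7]c1ccccc1Cl`, where C7 carries the 2-chlorophenyl group. The furan partner is the same in both. The one change sits directly on C7, an atom that gains a bond. Two bonds form, C2-C7 and C6-O8, and C7-O8 drops to a single bond.

What would you expect from the structures alone? The forecaster reasoned that the two oxygens of the 1,3-dioxolan-2-yl group would pull electron density away and make the carbonyl more electrophilic. It expected that no conjugation would have to be given up there. The forecaster argued that the 2-chlorophenyl ring would start out conjugated with the carbonyl and would sacrifice part of that on the way to the transition state. It thought the chlorine would help somewhat by withdrawing electrons. It judged that this gain would be outweighed by the lost conjugation. The forecaster expected the 1,3-dioxolan-2-yl member to have the lower barrier, and it guessed a size for the gap.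

Now the two barriers. The level is ωB97M-V/def2-TZVP//B3LYP-D3(BJ)/def2-SVP in the gas phase, the energies are given in electronic energy and a barrier is counted from the separated molecules, unless something else is named. The blind forecast that the 1,3-dioxolan-2-yl member would have the lower barrier holds: the barrier in electronic energy above the separated molecules at ωB97M-V/def2-TZVP//B3LYP-D3(BJ)/def2-SVP in the gas phase for the 1,3-dioxolan-2-yl member, 16.5 kcal/mol, is lower than that for the 2-chlorophenyl member, 19.9 kcal/mol. On the size of the gap, the blind forecast of 3.0 kcal/mol for the gap by which the 1,3-dioxolan-2-yl member would lie below the other, both barriers taken in electronic energy above the separated molecules at ωB97M-V/def2-TZVP//B3LYP-D3(BJ)/def2-SVP in the gas phase, came out 0.4 kcal/mol too small, which counts as a hit. Taken from one member to the other, the barrier in electronic energy above the separated molecules at ωB97M-V/def2-TZVP//B3LYP-D3(BJ)/def2-SVP in the gas phase of the 1,3-dioxolan-2-yl member lies 3.4 kcal/mol below that of the 2-chlorophenyl member.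

What do the two transition states look like? In each, the reacting atoms form a ring of six atoms, and the shape is exo. The charges are IAO charges and the bond orders are of Wiberg's kind, in the IAO basis, at B3LYP-D3(BJ)/def2-SVP. The group stands on C7. The bond to ask about next is C2-C7. The 1,3-dioxolan-2-yl member shows C2-C7 at 1.77 Å at the transition state of the 1,3-dioxolan-2-yl member, and the 2-chlorophenyl member shows C2-C7 at 1.80 Å at the transition state of the 2-chlorophenyl member. Then turn to C6-O8. C6-O8 at the transition state of the 1,3-dioxolan-2-yl member, 2.12 Å, is longer than that bond at the transition state of the 2-chlorophenyl member, 2.03 Å. How do the two bonds stand within each member? C2-C7 is further along than C6-O8 at the transition state of the 1,3-dioxolan-2-yl member. Likewise, C2-C7 is further along than C6-O8 at the transition state of the 2-chlorophenyl member. The transition state is central in both members.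

What about the charges? At the sulfur-bearing carbon the calculation has 0.17 e on C6 at the transition state of the 1,3-dioxolan-2-yl member, and beside it stands 0.19 e on C6 at the transition state of the 2-chlorophenyl member. The two members are about the same in the charge on C2, the charge on C7 and the charge on O8, all at the transition state.

Where does the step end? The reaction energy in electronic energy between the separate, relaxed molecules of the two sides at ωB97M-V/def2-TZVP//B3LYP-D3(BJ)/def2-SVP in the gas phase for the 2-chlorophenyl member, -0.4 kcal/mol, is higher than that for the 1,3-dioxolan-2-yl member, -3.8 kcal/mol. And with the method of the geometries? The barrier in electronic energy above the separated molecules at B3LYP-D3(BJ)/def2-SVP in the gas phase for the 2-chlorophenyl member, 19.3 kcal/mol, is higher than that for the 1,3-dioxolan-2-yl member, 13.2 kcal/mol.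

Does the barrier go along with the C6-O8 distance at the transition state in this pair?

In this pair the lower barrier in electronic energy above the separated molecules at ωB97M-V/def2-TZVP//B3LYP-D3(BJ)/def2-SVP in the gas phase goes with the longer C6-O8 distance at the transition state.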